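The bonds that have to be made and broken can be read from `C=C[CH:5](N)[OH:4]>>C=C[C:5](N)=[O:4].[H][H]`: H4-H5 forms, C5-H5 breaks, O4-H4 breaks, and C5-O4 rises to a double bond. Sorted by what happens to the bonds, this step stands with steps that start from one molecule, from two public data sets, recomputed at one level, in which likewise a hydrogen-hydrogen bond forms, a carbon-hydrogen bond breaks, a hydrogen-oxygen bond breaks and a carbon-oxygen single bond becomes a double bond. The sorting looks at the changing bonds and at which of them share an atom, at nothing beyond in the molecule; the members hold up to 9 non-hydrogen atoms. The reactant `C=C[CH:5](N)[OH:4]` is one open-chain molecule with five non-hydrogen atoms: three carbons, a nitrogen and an oxygen. Its three carbons form a chain, and two of them make up the vinyl group joined to C5. C5 is the saturated carbon of the molecule, with four different groups on it: the vinyl group, an amino group, the hydrogen H5 and the hydroxyl oxygen O4. O4 carries H4, and the hydrogens H5 and H4 stand on the neighbouring atoms C5 and O4. H5 and H4 make up the dihydrogen molecule `[H][H]`. At the saddle point the reacting atoms C5, O4, H4 and H5 form a ring of four atoms. The other product, `C=C[C:5](N)=[O:4]`, is acrylamide: new in it is the double bond between C5 and O4, and C5 now bears three groups, the vinyl group, the amino group and the doubly bonded O4. Measured from the minimum at the reactant end of the path, the two barriers share one level, B3LYP-D3(BJ)/def2-SVP, which also gave geometries and harmonic frequencies; the gas counts as ideal, 1 atm, 298.15 K; in this class one molecule passes through the saddle point. A free energy of activation holds more than the electronic barrier: the changes in zero-point energy and thermal enthalpy, and the entropy change times minus the temperature. In free energy the barrier of this step reads 56.1 kcal/mol, in electronic energy 62.2 kcal/mol: they differ by the correction, -6.1 kcal/mol. Counted over 102 of the class's steps, the correction has a median of -5.9 kcal/mol; the middle four fifths reach from -6.9 kcal/mol to -5.4 kcal/mol; the step told here lies inside that range. With only the electronic barrier of a further step in hand: take off 5.9 kcal/mol, keep 1.0 kcal/mol as margin; at least four of five counted steps lay inside. Here: 56.3 kcal/mol with the median correction, 56.1 kcal/mol by the calculation: 0.2 kcal/mol apart, inside the margin.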